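Start with the bonds that have to be made and broken in `CC(=O)[CH:2]=[N+:9]=[N-:7].c1coc([C:5]#[N:3])n1>>CC(=O)[C@@H:2]1[N:9]=[N:7][N:3]=[C:5]1c1ncco1`: C2-C5 and N7-N3 are the two that form, and no bond breaks outright. As drawn, from left to right, this step is a 1,3-dipolar cycloaddition of a diazo compound to a nitrile.

What is the first molecule? It is a diazo ketone, `CC(=O)[CH:2]=[N+:9]=[N-:7]`: a chain of C2, N9 and N7, drawn with a formal positive charge on N9 and a formal negative charge on N7. What sits on C2? One hydrogen and an acetyl group, whose carbonyl carbon is bonded directly to C2. The terminal nitrogen N7 carries nothing beyond N9.

And the second molecule? It is `[N:3]#[C:5]c1ncco1`, a nitrile whose carbon C5 is bonded to a five-membered oxazole ring, at the ring carbon that stands between the ring oxygen and the ring nitrogen. N3 is the terminal atom of the nitrile and carries nothing else.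

Now keep your eye on four atoms: C2 and N7 from one molecule, C5 and N3 from the other. Which end of the diazo chain meets which end of the nitrile? C2 bonds to the nitrile carbon C5, and the terminal nitrogen N7 bonds to the nitrile nitrogen N3.

What happens to the bonds already there? C2-N9, a double bond in the diazo group, drops to a single bond. C5-N3, a triple bond in the nitrile, drops to a double bond. N9-N7 is drawn as a double bond on both sides of the arrow. The oxazole ring and the acetyl group keep their drawn bonds on both sides as well.

What is new in the product? A five-membered ring of two carbons and three nitrogens, closed through C2-C5 and N7-N3. C2 now bears the hydrogen, the acetyl group, N9 and C5, and is a stereocentre; C5 bears the oxazole ring; the formal charges of the diazo group are gone.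

B3LYP-D3(BJ)/def2-SVP for energies, geometries and harmonic frequencies alike, ideal gases at 298.15 K and 1 atm each; in this class two molecules meet at the saddle point, and barriers count from the separated molecules. From electronic to Gibbs free energy a barrier adds three changes: zero-point energy, thermal enthalpy, and entropy times minus the temperature. 17.6 kcal/mol in electronic energy, 31.3 kcal/mol in free energy: a correction of +13.7 kcal/mol. The entropy term alone comes to +13.2 kcal/mol: at the saddle point two molecules move as one unit, and free motion has turned into vibration. 47 reactions counted for the class: a median correction of +13.9 kcal/mol, four in five between +12.7 kcal/mol and +14.6 kcal/mol; here it lies inside that range. Among these reactions a correction of +13.9 kcal/mol brought the electronic barrier to the one in free energy, within a margin of 1.2 kcal/mol, in at least four cases in five. Here: 31.5 kcal/mol by the sum, 31.3 kcal/mol by the calculation: 0.2 kcal/mol apart, inside the margin.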